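Let us start with what the drawing gives us: `CC[c:7]1o[cH:8][cH:4][cH:9]1.FC(F)[CH:3]=[O:6]>>CC[C@:7]12O[C@H:8]([CH:4]=[CH:9]1)[C@H:3](C(F)F)[O:6]2`. On the furan ring, C7 carries the ethyl group, and the new bond from the aldehyde oxygen O6 closes on that same carbon. C8 stands on the other side of the ring oxygen and carries a hydrogen. It forms its new bond to C3, the carbonyl carbon, and C3 bears the difluoromethyl group. Two bonds form, then: C8-C3 and C7-O6. In the second member chlorine stands on C7 in place of ethyl: `Clc1ccco1`. The one change we have made sits directly on an atom that forms a new bond. Both members are drawn through an endo transition state, with the reacting atoms in a ring of six.

What can we reason from the structures alone? The forecaster reasoned that the furan would act as the electron-rich partner and that the aldehyde would be strongly electron-poor. The forecaster judged that the ethyl group would be a weak electron donor and that it would make C8 more nucleophilic. The forecaster expected chlorine to lower the donor orbital of the furan, and it reasoned that the diene should be less reactive. The forecaster concluded that the ethyl member should have the lower barrier, and it guessed a size for the gap.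

Now the energies. The level is ωB97M-V/def2-TZVP//B3LYP-D3(BJ)/def2-SVP in the gas phase, the energies are given in electronic energy and a barrier is counted from the separated molecules, unless something else is named. The blind forecast that the ethyl member would have the lower barrier holds: the barrier in electronic energy above the separated molecules at ωB97M-V/def2-TZVP//B3LYP-D3(BJ)/def2-SVP in the gas phase for the ethyl member, 13.8 kcal/mol, is lower than that for the chloro member, 16.7 kcal/mol. In the calculation, the barrier in electronic energy above the separated molecules at ωB97M-V/def2-TZVP//B3LYP-D3(BJ)/def2-SVP in the gas phase of the chloro member lies 2.9 kcal/mol above that of the ethyl member. As for the size of that gap, the blind forecast of 2.0 kcal/mol for the gap by which the ethyl member would lie below the other, both barriers taken in electronic energy above the separated molecules at ωB97M-V/def2-TZVP//B3LYP-D3(BJ)/def2-SVP in the gas phase, came out 0.9 kcal/mol too small, which counts as a hit.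

Let us look at each transition state in turn. Bond orders are Wiberg bond orders in the IAO basis, at B3LYP-D3(BJ)/def2-SVP. The group stands on C7. The bond to ask about is C7-O6, and then C8-C3. Set side by side, the two members are about the same in the C8-C3 distance, the C7-O6 distance, the mean share of their change in bond order that the two forming bonds have made and the synchronicity, all at the transition state. Within each member, at the transition state of the ethyl member, C8-C3 is further along than C7-O6, and C8-C3 is further along than C7-O6 at the transition state of the chloro member. Along the path, the transition state is central in both members.

Where does the step end? On the product side we have `CC[C@@:7]12[CH:9]=[CH:4][C@@H:8](O1)[C@H:3](C(F)F)[O:6]2` for ethyl and `FC(F)[C@H:3]1[O:6][C@@:7]2(Cl)[CH:9]=[CH:4][C@@H:8]1O2` for chloro, with C7 now bonded to two oxygens and to its group. The reaction energy in electronic energy between the separate, relaxed molecules of the two sides at ωB97M-V/def2-TZVP//B3LYP-D3(BJ)/def2-SVP in the gas phase for the ethyl member, -7.1 kcal/mol, and that for the chloro member, -6.2 kcal/mol, are about the same.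

We take one more look at the barriers, now from the method that gave the geometries. The barrier in electronic energy above the separated molecules at B3LYP-D3(BJ)/def2-SVP in the gas phase for the ethyl member, 11.9 kcal/mol, is lower than that for the chloro member, 14.5 kcal/mol.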